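At the reactant end of the path stand two molecules, `[N-:9]=[N+:7]=[O:1]` and `Brc1ccc([C:8]#[CH:3])cc1`. The step as drawn is `[N-:9]=[N+:7]=[O:1].Brc1ccc([C:8]#[CH:3])cc1>>Brc1ccc(-[c:8]2[o:1][n:7][n:9][cH:3]2)cc1`. As drawn, from left to right, this step is a 1,3-dipolar cycloaddition of nitrous oxide to an alkyne.

The drawn structures already say a good deal. The first molecule is a chain of three atoms, with N7 in the middle. N7 carries a formal positive charge, N9 at one end carries a formal negative charge, and O1 at the other end carries none. The second molecule is a benzene ring with bromine para to the alkyne. C8 is the alkyne carbon joined to that ring, and C3 is the alkyne carbon that bears hydrogen. In the product, O1 is bonded to C8 and N9 to C3, so two bonds form and a ring closes. Read around that five-membered ring, the atoms run C8, O1, N7, N9, C3, and the bromine-bearing benzene ring stays on C8. The drawing alone leaves open where the transition state lies, how high it stands and in what sequence the two new bonds change.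

For the energies that come next, unless something else is named, barriers are counted from the complex of the two partners and given in electronic energy, in the gas phase, at B3LYP-D3(BJ)/def2-SVP. Bond orders are Wiberg bond orders in the IAO basis.

Where does the transition state lie? The transition state comes at 31% of the stretch of the path in which the bonds change. Look now at O1 and C8, and at N9 and C3: 31% into the stretch of the path in which the bonds change, the electronic energy at B3LYP-D3(BJ)/def2-SVP in the gas phase stands at 27.2 kcal/mol above the complex of the two partners; O1-C8 is 2.22 Å long (bond order 0.25), N9-C3 is 1.99 Å long (0.40).

How high does the transition state stand? The calculation arrives at a barrier of 27.2 kcal/mol at B3LYP-D3(BJ)/def2-SVP in the gas phase, in electronic energy, above the complex of the two partners. Beside it stands a barrier of 31.5 kcal/mol at ωB97M-V/def2-TZVP//B3LYP-D3(BJ)/def2-SVP in the gas phase, in electronic energy, above the complex of the two partners.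

Is this transition state early or late? Early or late is judged here by the bond orders: on average the two forming bonds have come 26% of their way at the transition state (early under 40%, late over 60%), which makes it early; the place on the way, in per cent of the stretch, is a second measure.

Do O1-C8 and N9-C3 change together, or one after the other? Along the path N9-C3 changes before O1-C8. Measured on the stretch itself, N9-C3 has made half of its change by 44% of the stretch of the path in which the bonds change. For the bond from oxygen to carbon, O1-C8 has made half of its change by 60% of that stretch. The path runs in one stage.

Now return to O1-C8 and N9-C3, the two bonds named at the outset: 99% into the stretch of the path in which the bonds change, the electronic energy at B3LYP-D3(BJ)/def2-SVP in the gas phase stands at 32.5 kcal/mol below the complex of the two partners; O1-C8 is 1.42 Å long (bond order 1.08), N9-C3 is 1.39 Å long (1.24). The point at 99% of that stretch is not the path's end: its energy stands 9.3 kcal/mol above the minimum at the product end of the path. The calculation gives a -41.8 kcal/mol reaction energy at B3LYP-D3(BJ)/def2-SVP in the gas phase, in electronic energy, between the minima at the two ends of the path.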